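How high is the barrier for this ring to leave its chair? Start with the drawing: `c1c[c:1](ccc1)[C@@H:3]1[C@H:4]([CH2:7][CH2:6][CH2:8][CH2:5]1)[C:2](N[C@@H](C)c1ccccc1)=O`. The moving part is the ring of carbons C4-C7-C6-C8-C5-C3, and it helps to walk around it label by label. C3 and C4 are bonded neighbours, and each carries a substituent. C3 holds a phenyl ring through C1, while C4 holds the amide carbon C2. That amide carbon bears an oxygen and a nitrogen, and the nitrogen leads to a phenylethyl group with its own stereocentre. The ring atoms C5, C8, C6 and C7 carry hydrogens alone. The motion is a cyclohexane ring passing out of its chair. C2 on C4 is equatorial and C1 on C3 is equatorial in the starting chair. From the chair the ring passes to a twist-boat. The origin of the geometries and energies is OrbMol v2, a neural network potential.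

The forecaster, given only the drawing and the motion, judged this chair comfortable, with no serious axial crowding and the gauche contact between amide and phenyl as its main strain. It took the unsubstituted ring as its baseline and asked what the substituents changed. It reasoned that flattening around the C3-C4 bond closed the ring torsion and tightened the angle between C1 and C2, pressing the groups together (a mistake, since closing that torsion widens the dihedral between two equatorial neighbours), but that the path could partly avoid this supposed crowding by flattening the unsubstituted end, and it allowed only a small increase over the parent barrier. In the twist-boat, it thought, both groups could sit roughly pseudo-equatorial, with their mutual torsion opening or staying moderate, while amide and phenyl rotated to keep their stacking-like contact. It concluded that this relief offset part of the ring's torsional penalty and placed the end point a little below the parent value. It treated the remote chiral phenylethyl group as largely a spectator.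

Now for the calculation. The potential imitates ωB97M-V/def2-TZVPD. The ring's puckering amplitude goes from 0.57 Å in the chair to 0.58 Å at the top of the barrier and to 0.79 Å in the twist-boat. Barriers count from the first minimum, as gas-phase electronic energy. The ring passes over a saddle point 10.3 kcal/mol above the start. The barrier rests on a single initial conformer. On the barrier the forecaster named 11.5 kcal/mol, which is 1.2 kcal/mol too high. The step ends 4.9 kcal/mol above its start, and it leaves a return barrier of 5.4 kcal/mol. On the end minus the start the forecaster named 5.2 kcal/mol, which is 0.3 kcal/mol too high. Other ways out of this chair, and the other chair, were not computed.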